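Bonds to make and break, read off this step: `O=C(N(c1[c:5]c2c(N([C@@H](C(C)C)C(N[C@@H](C2)CO)=O)C)cc1)C[CH:1]=[CH2:7])/C=C/C=C/c1ccc(C(F)(F)F)cc1>>C(/c1ccc(C(F)(F)F)cc1)=C\C=C\C(=O)N1c2ccc3c([c:5]2[CH2:7][CH:1]C1)C[C@H](NC(=O)[C@@H](N3C)C(C)C)CO`. C7-C5 forms and C7-C1 drops to a single bond; no drawn bond breaks. The drawing shows a closure of a six-membered ring by an aryl radical on an allyl group.

What sits on the reacting atoms? C5 is a carbon of the benzene ring with no hydrogen on it, and in the reactant it carries the unpaired electron. One ring neighbour of C5 bears the amide nitrogen. The other ring neighbour bears the methylene that belongs to the second ring, the one with the isopropyl and hydroxymethyl groups. C7 is the terminal methylene of the allyl group, and C1 is the inner alkene carbon, with one hydrogen. C1 is joined to a methylene on the amide nitrogen, and that nitrogen also carries the acyl chain, a dienoyl group capped by a para-trifluoromethylphenyl ring. In the product C7 is a methylene between C5 and C1, and the unpaired electron sits on C1.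

How close are C7 and C5 at the saddle point? How much has C7-C1 stretched there? What is the barrier, and where does the step finish?

The forming bond shows C7-C5 at 2.33 Å at the saddle, against C7-C5 measuring 1.51 Å at the path's end. The alkene bond comes out with C7-C1 measuring 1.32 Å at the path's reactant end, C7-C1 measuring 1.35 Å at the saddle point and C7-C1 measuring 1.49 Å at the product end of the path.

Now the energies. Both energies and geometries rest on a neural network potential, OrbMol v2. For these numbers, the scale is gas-phase free energy (low modes treated after Grimme, at 298 K and 1 atm), from the starting minimum. The calculation puts this step at a 5.5 kcal/mol barrier. Closing the ring comes with a reaction energy of -35.2 kcal/mol between the path's two minima. The path began from a single initial conformer. The potential stands in for ωB97M-V with def2-TZVPD.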